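Let us begin at the reactant end of the path, with the two molecules as they are drawn. Here is the step on the board: `C=C/[CH:5]=[N+:4](/C)[O-:6].CCOC[C:2]#[CH:1]>>C=C[C@H:5]1[N:4](C)[O:6][CH:1]=[C:2]1COCC`. As drawn, from left to right, this step is a 1,3-dipolar cycloaddition of a nitrone to an alkyne.

Take the first molecule. C5 carries a vinyl group and one hydrogen, and it is double-bonded to N4. N4 bears a methyl group and the formal positive charge, and O6 is attached to N4 and bears the formal negative charge. Now take the second molecule. C1 is the terminal alkyne carbon with its hydrogen, joined to C2 by a triple bond. C2 carries a methylene group that leads through an oxygen to an ethyl group.

Now look across the arrow. The product contains a five-membered ring made of three carbons, one nitrogen and one oxygen. Two bonds form, C5-C2 and O6-C1. C5-N4 drops to a single bond. C2-C1 is drawn triple on the left and double on the right, so the ring holds its one double bond between C1 and C2. N4-O6 is drawn single on both sides, and the formal charges on N4 and O6 are gone in the product.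

You need the ground rules for the numbers now. Unless something else is named, an energy here is an electronic energy at B3LYP-D3(BJ)/def2-SVP in the gas phase and a barrier is counted from the complex of the two partners. The bond orders are of Wiberg's kind, in the IAO basis and the charges are IAO charges.

Take C5 and C2, and O6 and C1: how far apart do they stand near the start of the stretch in which the bonds change? In the calculation, once 4% of the stretch of the path in which the bonds change lies behind, the electronic energy at B3LYP-D3(BJ)/def2-SVP in the gas phase has come to 7.5 kcal/mol above the complex of the two partners; C5-C2 measures 2.66 Å (bond order 0.05), O6-C1 measures 2.39 Å (0.09).

Where does the transition state lie? On the computed path, the transition state comes at 42% of the stretch of the path in which the bonds change.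

How high does it stand? The calculation puts it at a 17.1 kcal/mol barrier at B3LYP-D3(BJ)/def2-SVP in the gas phase, in electronic energy, above the complex of the two partners. Beside it stands a 19.2 kcal/mol barrier at ωB97M-V/def2-TZVP//B3LYP-D3(BJ)/def2-SVP in the gas phase, in electronic energy, above the complex of the two partners.

How far have the two forming bonds come at that point? By the computed bond orders, at the transition state the two forming bonds stand, on average, at 33% of their change in bond order; under 40% counts as early and over 60% as late, so it is early; the per cent of the stretch measures something else, the place on the way.

The path has a single stage.

What do C5-C2 and O6-C1 measure at the next point you should look at? Then, once 51% of the stretch of the path in which the bonds change lies behind, the electronic energy at B3LYP-D3(BJ)/def2-SVP in the gas phase has come to 16.0 kcal/mol above the complex of the two partners; C5-C2 measures 2.10 Å (bond order 0.44), O6-C1 measures 1.92 Å (0.50).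

The path goes on beyond the point at 51% of that stretch: the energy there is still 51.9 kcal/mol above the minimum at the product end of the path. For the whole step the calculation gives a reaction energy of -35.9 kcal/mol at B3LYP-D3(BJ)/def2-SVP in the gas phase, in electronic energy, between the minima at the two ends of the path.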